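The bonds stay the same on both sides of this step, and the stereocentres keep their drawn sense. Start and end share this drawing: `c1c(cccc1)[C@@H]1CC(c2c(=O)oc3c(cccc3)c2)=NN1C(=O)[CH2:2][N:1]1[CH2:7][CH2:5][CH2:4][CH2:8][C@H:3]1[CH2:6]C` I read the moving part as the ring N1-C3-C8-C4-C5-C7, and C7 bonds back to N1. An ethyl group hangs on C3 through C6. On N1 sits C2, a methylene that leads to an amide carbonyl. The nitrogen of that amide belongs to a pyrazoline ring carrying a coumarin and a phenyl group. The motion is a piperidine ring leaving its chair. The chair is the one in which C6 on C3 is equatorial and C2 on N1 is axial. From the chair the ring goes over to a twist-boat. The coordinates and energies come from a neural network potential, OrbMol v2. The forecast came first, from the drawing and the motion alone.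

The forecaster began from the ordinary path of a saturated ring amine, a chair climbing through a half-chair-like region to a twist-boat, and noted that the shorter carbon-nitrogen bonds and the missing axial hydrogen on nitrogen trimmed the torsional cost a little. It then judged the starting chair to be strained, with the heavy arm C2 axial on N1, pressed against the axial hydrogens on C5 and C8 and held near the ethyl group on C3. Flattening the ring around N1 and C3 began to ease those contacts, it reasoned, and that pulled both the barrier and the end point below the parent values. In the twist-boat it pictured C2 swinging to a pseudo-equatorial place while the ethyl group stayed roughly pseudo-equatorial and rotated away from any tightening. It also counted on nitrogen adjusting its pyramid easily, which softened the transition region further. The amide, pyrazoline, coumarin and phenyl portions it treated as spectators, with only weak dispersion contacts shifting as the arm moved. It settled on a barrier somewhat under the parent and a twist-boat only a little above the start.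

Now I turn to the calculation. The potential mimics ωB97M-V with def2-TZVPD. I want a gauge for the ring and a gauge for N1 before any energy. In the chair the total pucker of the ring is 0.56 Å, at the transition state 0.56 Å, in the twist-boat 0.76 Å. In the chair the total of the bond angles around N1 is about 335°, at the saddle point 335°, in the twist-boat about 340°. Next I fix my reference. Values are gas-phase electronic energy, counted from the starting form. I find a climb of 9.1 kcal/mol to the saddle point. The barrier is that of one starting conformer. I set the forecast beside that figure. For the barrier the forecast was 9.0 kcal/mol, 0.1 kcal/mol too low. Then I go on to the end point. The end lies 5.9 kcal/mol above the start. From there I read a barrier of 3.2 kcal/mol for the way back. I set the second forecast beside it. On the end minus the start the forecaster said 3.5 kcal/mol, which is 2.4 kcal/mol too low. I keep one caution about the starting form in mind. A chair with an axial group need not be the lower of the ring's two chairs. I also mark where my map stops. Other ways out of this chair, and the other chair, were not computed.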